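What path leads from the azide `C=CN=[N+]=[N-]` and the alkyne `C#Cc1ccc(Br)cc1` to `C=Cn1cc(-c2ccc(Br)cc2)nn1`, followed bond by bond?

The reaction as drawn, with the reacting atoms labelled, is `C=C[N:7]=[N+:6]=[N-:3].Brc1ccc([C:1]#[CH:8])cc1>>C=C[n:7]1[n:6][n:3][c:1](-c2ccc(Br)cc2)[cH:8]1`. At the reactant end of the path the azide is an open chain of three nitrogen atoms, N7, N6 and N3, with a vinyl group on N7. N6 carries a formal positive charge and N3 a formal negative charge. The alkyne has its triple bond between C1 and C8; C1 carries a phenyl ring with a bromine atom at the opposite position, and C8 carries a hydrogen atom. The product side of the drawing holds a five-membered ring of three nitrogen atoms and two carbon atoms. In that ring the vinyl group stays on N7, the bromophenyl group on C1 and the hydrogen atom on C8. Two bonds form: N7-C8 and N3-C1. N7 joins C8 and N3 joins C1, so a ring closes. N6-N3 and C8-C1 both lie in that ring as bonds between the same atoms as in the reactants.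

That leaves three things to settle from the calculation: where the transition state lies, how high the barrier is, and how the two new bonds share the change.

As drawn, from left to right, this step is a 1,3-dipolar cycloaddition of an azide to an alkyne.

The charges are IAO charges and the bond orders are of Wiberg's kind, in the IAO basis. Unless something else is named, an energy here is an electronic energy at B3LYP-D3(BJ)/def2-SVP in the gas phase and a barrier is counted from the complex of the two partners. Along the path the bonds change in one stage.

Where does the transition state lie? The transition state lies at 32% of the stretch of the path in which the bonds change. How high is the barrier? The calculation gives a barrier that comes to 21.4 kcal/mol in electronic energy above the complex of the two partners at B3LYP-D3(BJ)/def2-SVP in the gas phase. Beside this comes a barrier that comes to 25.9 kcal/mol in electronic energy above the complex of the two partners at ωB97M-V/def2-TZVP//B3LYP-D3(BJ)/def2-SVP in the gas phase.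

How far have the two forming bonds come at that point? Early or late is judged here by the bond orders: on average the two forming bonds have come 22% of their way at the transition state (early under 40%, late over 60%), which makes it early; the place on the way, in per cent of the stretch, is a second measure. Which of N7-C8 and N3-C1 has come further there? At the transition state, N7-C8 and N3-C1 are about equally far along. And along the whole path, do N7-C8 and N3-C1 change together or one after the other? Along the path N7-C8 and N3-C1 change together.

Then the distances N7-C8 and N3-C1 are the ones to look at: once 52% of the stretch of the path in which the bonds change lies behind, the electronic energy at B3LYP-D3(BJ)/def2-SVP in the gas phase has come to 15.7 kcal/mol above the complex of the two partners; N7-C8 measures 1.98 Å (bond order 0.54), N3-C1 measures 1.97 Å (0.56). N7-C8 and N3-C1 remain the bonds to look at: once 97% of that stretch lies behind, the energy has come to -43.2 kcal/mol; N7-C8 measures 1.48 Å (bond order 1.15), N3-C1 measures 1.44 Å (1.20).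

The point at 97% of that stretch is not the path's end: its energy stands 23.0 kcal/mol above the minimum at the product end of the path. For the whole step the calculation finds a reaction energy that comes to -66.2 kcal/mol in electronic energy between the minima at the two ends of the path at B3LYP-D3(BJ)/def2-SVP in the gas phase.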